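`CO[C:3]([CH2:5][C@H:9](c1ccccc1)[CH:6]=[CH2:7])=[CH2:1]`

A: Take the structures as drawn. C3 carries a methoxy group and a double bond to the methylene end C1. C9 carries a phenyl group and a vinyl group made of C6 and C7. The methylene C5 links C3 to C9. The reaction as drawn is `CO[C:3]([CH2:5][C@H:9](c1ccccc1)[CH:6]=[CH2:7])=[CH2:1]>>CO[C:3](=[CH2:5])[CH2:1][CH2:7]/[CH:6]=[CH:9]\c1ccccc1`.

B: Which bonds change?

A: Six carbons run in one chain: C1, C3, C5, C9, C6, C7. The two ends of that chain, C1 and C7, are both methylene carbons. C7-C1 is the new bond, and C9-C5 breaks. C6-C9 rises to a double bond, and C5-C3 rises to a double bond. C7-C6 drops to a single bond, and C3-C1 drops to a single bond. The methoxy group stays on C3, and the phenyl group stays on C9.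

A: As drawn, from left to right, this step is a Cope rearrangement.

B: Where do the geometries come from?

A: The saddle point and the minima on both sides were optimised at B3LYP-D3(BJ)/def2-SVP, in the gas phase. At the saddle point the reacting atoms form a ring of six atoms, a chair. Every other level is a single point on those geometries.

B: Then three questions are open. How high is the barrier at the level of the geometries? What do the two single points give? And by how much does each differ from the first number?

A: What follows is electronic energy at B3LYP-D3(BJ)/def2-SVP in the gas phase wherever nothing else is named, with each barrier counted from the reactant at its lowest located minimum. For this step the calculation gives a barrier in electronic energy above the reactant at its lowest located minimum at B3LYP-D3(BJ)/def2-SVP in the gas phase that comes to 35.2 kcal/mol.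

B: And the single points on the same saddle point and minima?

A: One of them yields a barrier in electronic energy above the reactant at its lowest located minimum at ωB97M-V/def2-TZVP//B3LYP-D3(BJ)/def2-SVP in the gas phase that comes to 42.9 kcal/mol. The second yields a barrier in electronic energy above the reactant at its lowest located minimum at ωB97X-D/6-311+G(d,p)//B3LYP-D3(BJ)/def2-SVP in the gas phase that comes to 42.3 kcal/mol.

B: What about the two ends of the step, `C=C[C@H](CC(=C)OC)c1ccccc1` and `C=C(CC/C=C\c1ccccc1)OC`?

A: This pair carries a -4.0 kcal/mol reaction energy in electronic energy between the separate, relaxed molecules of the two sides at B3LYP-D3(BJ)/def2-SVP in the gas phase. The first single point assigns it a -1.9 kcal/mol reaction energy in electronic energy between the separate, relaxed molecules of the two sides at ωB97M-V/def2-TZVP//B3LYP-D3(BJ)/def2-SVP in the gas phase. The second assigns it a -3.0 kcal/mol reaction energy in electronic energy between the separate, relaxed molecules of the two sides at ωB97X-D/6-311+G(d,p)//B3LYP-D3(BJ)/def2-SVP in the gas phase.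

B: Back to the barrier. What separates the first single point from the level of the geometries?

A: Going from B3LYP-D3(BJ)/def2-SVP to ωB97M-V/def2-TZVP//B3LYP-D3(BJ)/def2-SVP, in electronic energy in the gas phase, raises the barrier, counted from the reactant at its lowest located minimum, by 7.7 kcal/mol.

B: And the second single point?

A: Going from B3LYP-D3(BJ)/def2-SVP to ωB97X-D/6-311+G(d,p)//B3LYP-D3(BJ)/def2-SVP, in electronic energy in the gas phase, raises the barrier, counted from the reactant at its lowest located minimum, by 7.1 kcal/mol.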